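Where, between its two carbons, does the travelling hydrogen stand at the saddle point of this step: `COC(OC)/[C:5](=[CH:3]/[N-:4][N+:6]#[C:1]C)[CH3:8]>>COC(OC)[C:5](/[CH:3]=[N:4]\[N:6]=[CH:1]\C)=[CH2:8]`? The step drawn here, read from left to right, is a [1,6] shift of hydrogen from a methyl group, cis to the dipole on the far carbon of the vinyl group, to the nitrile carbon of an N-vinyl nitrile imine, giving an azine. This shift is one of two rival steps of this nitrile imine, and this calculation does not show it to beat the other, ring closure to a 4H-pyrazole.

Read the drawing atom by atom. H8 starts on C8, the carbon of a methyl group on C5. C5 also carries a dimethoxymethyl group and is double-bonded to C3. C3 is joined to N4, which bears the formal negative charge; N4 is joined to N6, which bears the formal positive charge; and N6 is tied to C1 by a triple bond. C1 holds a methyl group of its own. One bond forms, H8-C1, and one breaks, H8-C8. The drawing also rewrites the chain between them: C8-C5 rises to a double bond, C5-C3 drops to a single bond, C3-N4 rises to a double bond, and N6-C1 drops to a double bond. The product carries no formal charges.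

What has to be known? Begin with the distances around H8. The path opens with H8-C8 measuring 1.11 Å at the reactant end of the path and closes with H8-C1 measuring 1.10 Å at the product end of the path. Between these ends, H8-C8 at the transition state, 1.33 Å, is shorter than H8-C1, 1.39 Å. Is the motion at the saddle point shared between both carbons? The structure has a single imaginary frequency of 1246i cm-1, and of the stretching of the two forming and breaking bonds in the imaginary mode, H8-C1 makes up 51%.

A distance is one thing; the change in bonding is another. Charges are IAO charges and bond orders are Wiberg bond orders in the IAO basis, at B3LYP-D3(BJ)/def2-SVP. The saddle point has a bond order of 0.42 for H8-C1 at the transition state and a bond order of 0.51 for H8-C8. How far has each bond come? H8-C1 has covered 45% of the way to its product bond order, and H8-C8 has covered 47% of the way to its product bond order. At the transition state, H8-C8 and H8-C1 are about equally far along.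

What of the chain between the two carbons? The saddle point has a bond order of 1.28 for C8-C5 at the transition state and a bond order of 1.35 for C3-N4. The same structure has a bond order of 1.47 for C5-C3 and a bond order of 1.98 for N6-C1.

Does the charge on the hydrogen change on its way? The calculation places H8 with a charge of 0.12 e at the reactant end of the path and H8 with a charge of 0.12 e at the transition state.

Where does the saddle point lie, and does the path break into parts? The saddle point is central, and the path runs in one stage.

The energies remain to be asked about. Energies are given in free energy (low modes after Grimme, 1 M) at PBE0-D3(BJ)/def2-TZVP//B3LYP-D3(BJ)/def2-SVP in the gas phase and a barrier is counted from the reactant at its lowest located minimum, unless something else is named. How high is the climb? It comes out as a barrier that comes to 23.2 kcal/mol above the reactant at its lowest located minimum, in free energy (low modes after Grimme, 1 M) at PBE0-D3(BJ)/def2-TZVP//B3LYP-D3(BJ)/def2-SVP in the gas phase. And where does the step end? It closes with a reaction energy that comes to -16.0 kcal/mol between the reactant and the product, each at its lowest located minimum, in free energy (low modes after Grimme, 1 M) at PBE0-D3(BJ)/def2-TZVP//B3LYP-D3(BJ)/def2-SVP in the gas phase.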